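`CC(C)[C:3](C)=[C:8]=O.[CH2:4]=[O:7]`

Draw the two ketenes and look at C3, the end carbon of the cumulene. In `C[C:3](=[C:8]=O)C(C)C` it carries a methyl and an isopropyl group; in `C[C:3](Cl)=[C:8]=O` it carries the same methyl and a chlorine. That is the one change, and it sits directly on a reacting atom. C3 takes the new bond to C4 of formaldehyde, `[CH2:4]=[O:7]`, and its neighbour C8 takes the new bond to O7. In the same step, C3-C8 and C4-O7 each drop to a single bond. Both products are drawn with a four-membered ring: `CC(C)[C@]1(C)COC1=O` for the isopropyl member and `C[C@]1(Cl)COC1=O` for the chloro member.

The forecaster reasoned that the ketene would act as the electrophile, with O7 going onto C8. It reasoned that a chlorine on C3 would pull electron density away and make the cumulene more electron poor. The forecaster argued that an isopropyl group would push density toward the cumulene and make C8 less inviting. The forecaster pictured the branched isopropyl group needing room next to the new ring, and a chlorine would need less of it. The forecaster concluded that the two effects would stack and the chloro member would have the lower barrier, and it guessed a figure for the gap as well.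

The level is ωB97M-V/def2-TZVP//B3LYP-D3(BJ)/def2-SVP in the gas phase and the energies are given in electronic energy, unless something else is named; a barrier is counted from the separated molecules. As to the order of the two barriers, the blind forecast that the chloro member would have the lower barrier holds: the barrier in electronic energy above the separated molecules at ωB97M-V/def2-TZVP//B3LYP-D3(BJ)/def2-SVP in the gas phase for the chloro member, 20.0 kcal/mol, is lower than that for the isopropyl member, 23.9 kcal/mol. The blind forecast of 4.0 kcal/mol for the gap by which the chloro member would lie below the other, both barriers taken in electronic energy above the separated molecules at ωB97M-V/def2-TZVP//B3LYP-D3(BJ)/def2-SVP in the gas phase, came out 0.1 kcal/mol too large, which counts as a hit. With the isopropyl group on C3 in place of the chlorine, the barrier in electronic energy above the separated molecules at ωB97M-V/def2-TZVP//B3LYP-D3(BJ)/def2-SVP in the gas phase of the isopropyl member lies 3.9 kcal/mol above that of the chloro member.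

Now for the two transition states. The bonds to ask about are C3-C4, on the carbon that carries the change, and then C8-O7. The bond orders are of Wiberg's kind, in the IAO basis, at B3LYP-D3(BJ)/def2-SVP. The transition state is early in both members. On those two bonds, the two members are about the same in the mean share of their change in bond order that the two forming bonds have made, the share of its change in bond order that C3-C4 has made, the share of its change in bond order that C8-O7 has made and the synchronicity, all at the transition state.

At the product end of the step, the reaction energy in electronic energy between the separate, relaxed molecules of the two sides at ωB97M-V/def2-TZVP//B3LYP-D3(BJ)/def2-SVP in the gas phase for the isopropyl member, -40.3 kcal/mol, is higher than that for the chloro member, -43.4 kcal/mol. Last, the two barriers once again: the barrier in electronic energy above the separated molecules at B3LYP-D3(BJ)/def2-SVP in the gas phase for the isopropyl member, 20.8 kcal/mol, is higher than that for the chloro member, 16.7 kcal/mol.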